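What sits on the reacting atoms? The step is drawn as `ClC(=C\c1ccccc1)/[CH:1]=[CH:3]\[CH:8]=[CH:2]/[CH3:4]>>Cl/C(=C\c1ccccc1)[CH2:1]/[CH:3]=[CH:8]\[CH:2]=[CH2:4]`. C4 is a methyl carbon bound to C2, and it carries H4. C1 carries one hydrogen, stands double-bonded to C3 and is joined to the carbon bearing the chlorine, whose double bond runs to a carbon with a phenyl ring. Between C4 and C1 lie C2, C8 and C3.

What has to change? H4-C1 forms and H4-C4 breaks. C4-C2 rises to a double bond, C8-C3 rises to a double bond, C2-C8 drops to a single bond and C3-C1 drops to a single bond.

The step drawn here, read from left to right, is a [1,5]-sigmatropic hydrogen shift.

What might set the height of the climb? The forecaster pictured the chlorovinyl group and its phenyl ring as extending the conjugation at C1. The forecaster reasoned that the saddle point would partly interrupt that overlap, since C1 was becoming saturated. The forecaster expected this to put the barrier slightly above that of a bare pentadiene chain.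

And the energy of the step? The forecaster expected an uphill step. It reasoned that one double bond would leave conjugation at the saturated C1, and that the internal methyl-ended alkene would give way to a less stable terminal vinyl group.

Any number needs a definition behind it: what follows is electronic energy at ωB97M-V/def2-TZVP on geometries from B3LYP-D3(BJ)/def2-SVP in the gas phase wherever nothing else is named, with each barrier counted from the reactant at its lowest located minimum.

How high is the saddle point? Its height comes out as a 39.8 kcal/mol barrier in electronic energy above the reactant at its lowest located minimum at ωB97M-V/def2-TZVP//B3LYP-D3(BJ)/def2-SVP in the gas phase. On the height of the climb, the blind forecast of 37.0 kcal/mol for the barrier in electronic energy above the reactant at its lowest located minimum at ωB97M-V/def2-TZVP//B3LYP-D3(BJ)/def2-SVP in the gas phase came out 2.8 kcal/mol too low.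

Where else can the count start? A second starting point yields a 38.2 kcal/mol barrier in electronic energy above the minimum at the reactant end of the path at ωB97M-V/def2-TZVP//B3LYP-D3(BJ)/def2-SVP in the gas phase.

How much hangs on the method? Across the methods on this sheet of geometries, the barrier in electronic energy above the reactant at its lowest located minimum in the gas phase, always with the saddle point and the minima on both sides as optimised at B3LYP-D3(BJ)/def2-SVP, comes to 37.5 kcal/mol at B3LYP-D3(BJ)/def2-SVP, 39.1 kcal/mol at B3LYP-D3(BJ)/def2-TZVP, 39.6 kcal/mol at M06-2X/6-311+G(d,p), 40.4 kcal/mol at ωB97X-D/def2-TZVP and 39.8 kcal/mol at ωB97M-V/def2-TZVP. What does each change of method do to the number from the geometry's own level? Set against B3LYP-D3(BJ)/def2-SVP, B3LYP-D3(BJ)/def2-TZVP//B3LYP-D3(BJ)/def2-SVP raises the barrier, counted from the reactant at its lowest located minimum, by 1.6 kcal/mol, both in electronic energy in the gas phase. Two other functionals face the same comparison: set against B3LYP-D3(BJ)/def2-SVP, M06-2X/6-311+G(d,p)//B3LYP-D3(BJ)/def2-SVP raises the barrier, counted from the reactant at its lowest located minimum, by 2.1 kcal/mol, both in electronic energy in the gas phase; set against B3LYP-D3(BJ)/def2-SVP, ωB97X-D/def2-TZVP//B3LYP-D3(BJ)/def2-SVP raises the barrier, counted from the reactant at its lowest located minimum, by 2.9 kcal/mol, both in electronic energy in the gas phase.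

Does a surrounding continuum alter the answer? For the first solvent, going from the gas phase to a conductor-like polarizable continuum model of acetonitrile at B3LYP-D3(BJ)/def2-SVP, in electronic energy, moves the barrier, counted from the reactant at its lowest located minimum, by 0.5 kcal/mol, which counts as about the same, and going from the gas phase to the SMD (solvation model based on density) continuum model of acetonitrile at B3LYP-D3(BJ)/def2-SVP, in electronic energy, moves the barrier, counted from the reactant at its lowest located minimum, by 0.7 kcal/mol, which counts as about the same. The other solvent gets the same check: going from the gas phase to a conductor-like polarizable continuum model of toluene at B3LYP-D3(BJ)/def2-SVP, in electronic energy, moves the barrier, counted from the reactant at its lowest located minimum, by 0.3 kcal/mol, which counts as about the same, and going from the gas phase to the SMD (solvation model based on density) continuum model of toluene at B3LYP-D3(BJ)/def2-SVP, in electronic energy, moves the barrier, counted from the reactant at its lowest located minimum, by 0.5 kcal/mol, which counts as about the same.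

Where does the step lead? The calculation finds a 2.5 kcal/mol reaction energy in electronic energy between the separate, relaxed molecules of the two sides at ωB97M-V/def2-TZVP//B3LYP-D3(BJ)/def2-SVP in the gas phase. The blind forecast of 7.0 kcal/mol for the reaction energy in electronic energy between the separate, relaxed molecules of the two sides at ωB97M-V/def2-TZVP//B3LYP-D3(BJ)/def2-SVP in the gas phase came out 4.5 kcal/mol too high. The path shows a 2.2 kcal/mol reaction energy in electronic energy between the minima at the two ends of the path at ωB97M-V/def2-TZVP//B3LYP-D3(BJ)/def2-SVP in the gas phase. The geometry's own method returns a 4.4 kcal/mol reaction energy in electronic energy between the minima at the two ends of the path at B3LYP-D3(BJ)/def2-SVP in the gas phase.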